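Question: for `C1CC12[CH:3]=[CH:1][CH:5]=[CH:8]2.Fc1cccc([CH:7]=[O:2])c1>>Fc1cccc([C@H:7]2[C@@H:3]3C4(CC4)[C@@H:8]([CH:5]=[CH:1]3)[O:2]2)c1`, how high is the barrier at each level of theory when the geometries stay those of one optimisation?

Two bonds have to be made, C3-C7 and C8-O2, and none has to be broken outright. C3-C1, C5-C8 and C7-O2 each drop to a single bond, and C1-C5 rises to a double bond. In the five-membered ring of `[CH:1]1=[CH:3]C2([CH:8]=[CH:5]1)CC2`, C3 and C8 are both joined to the spiro carbon, which also belongs to the three-membered ring. C7 is the carbonyl carbon on the fluorinated benzene ring, and O2 is its oxygen. In the product the spiro carbon forms a one-atom bridge between C3 and C8, while C1-C5 and C7-O2 form the two two-atom bridges. As drawn, from left to right, this step is a hetero-Diels-Alder reaction of a diene with a heterodienophile. At the saddle point the reacting atoms form a ring of six atoms, and the shape is endo.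

The saddle point and the minima on both sides were optimised at B3LYP-D3(BJ)/def2-SVP in the gas phase, and every other level here is a single point on those geometries. How high is the barrier at the geometry's own level, and what reaction energy goes with it? What does each other level give on the same structures, and how large is each shift?

Unless something else is named, barriers are counted from the separated molecules and given in electronic energy, in the gas phase, at B3LYP-D3(BJ)/def2-SVP. The calculation gives a barrier that comes to 18.9 kcal/mol above the separated molecules, in electronic energy at B3LYP-D3(BJ)/def2-SVP in the gas phase. Beside it stands a reaction energy of -2.6 kcal/mol between the separate, relaxed molecules of the two sides, in electronic energy at B3LYP-D3(BJ)/def2-SVP in the gas phase.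

The first comparison keeps the basis set and removes the dispersion term, which leads to B3LYP/def2-SVP. This single point yields a barrier that comes to 27.8 kcal/mol above the separated molecules, in electronic energy at B3LYP/def2-SVP//B3LYP-D3(BJ)/def2-SVP in the gas phase. With it comes a reaction energy of 6.0 kcal/mol between the separate, relaxed molecules of the two sides, in electronic energy at B3LYP/def2-SVP//B3LYP-D3(BJ)/def2-SVP in the gas phase. At B3LYP-D3(BJ)/def2-SVP, in electronic energy, the D3(BJ) dispersion term lowers the barrier, counted from the separated molecules, by 8.9 kcal/mol.

What does M06-2X/6-31G(d) make of the same saddle point? Its single point yields a barrier that comes to 19.4 kcal/mol above the separated molecules, in electronic energy at M06-2X/6-31G(d)//B3LYP-D3(BJ)/def2-SVP in the gas phase. The two sides are then separated by a reaction energy of -8.8 kcal/mol between the separate, relaxed molecules of the two sides, in electronic energy at M06-2X/6-31G(d)//B3LYP-D3(BJ)/def2-SVP in the gas phase. Going from B3LYP-D3(BJ)/def2-SVP to M06-2X/6-31G(d)//B3LYP-D3(BJ)/def2-SVP, in electronic energy in the gas phase, moves the barrier, counted from the separated molecules, by 0.5 kcal/mol: the two values count as about the same.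

Then the basis set changes, to M06-2X/6-311+G(d,p). Here the calculation arrives at a barrier that comes to 21.3 kcal/mol above the separated molecules, in electronic energy at M06-2X/6-311+G(d,p)//B3LYP-D3(BJ)/def2-SVP in the gas phase. Next to this stands a reaction energy of -5.2 kcal/mol between the separate, relaxed molecules of the two sides, in electronic energy at M06-2X/6-311+G(d,p)//B3LYP-D3(BJ)/def2-SVP in the gas phase. Going from B3LYP-D3(BJ)/def2-SVP to M06-2X/6-311+G(d,p)//B3LYP-D3(BJ)/def2-SVP, in electronic energy in the gas phase, raises the barrier, counted from the separated molecules, by 2.4 kcal/mol.

Two single points remain. ωB97X-D/def2-SVP has the basis set of the geometry's own level. On those structures it yields a barrier that comes to 20.2 kcal/mol above the separated molecules, in electronic energy at ωB97X-D/def2-SVP//B3LYP-D3(BJ)/def2-SVP in the gas phase. Alongside comes a reaction energy of -8.7 kcal/mol between the separate, relaxed molecules of the two sides, in electronic energy at ωB97X-D/def2-SVP//B3LYP-D3(BJ)/def2-SVP in the gas phase. Going from B3LYP-D3(BJ)/def2-SVP to ωB97X-D/def2-SVP//B3LYP-D3(BJ)/def2-SVP, in electronic energy in the gas phase, raises the barrier, counted from the separated molecules, by 1.3 kcal/mol.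

What remains is ωB97X-D/6-311+G(d,p). This single point yields a barrier that comes to 22.3 kcal/mol above the separated molecules, in electronic energy at ωB97X-D/6-311+G(d,p)//B3LYP-D3(BJ)/def2-SVP in the gas phase. Its partner is a reaction energy of -4.3 kcal/mol between the separate, relaxed molecules of the two sides, in electronic energy at ωB97X-D/6-311+G(d,p)//B3LYP-D3(BJ)/def2-SVP in the gas phase. Going from B3LYP-D3(BJ)/def2-SVP to ωB97X-D/6-311+G(d,p)//B3LYP-D3(BJ)/def2-SVP, in electronic energy in the gas phase, raises the barrier, counted from the separated molecules, by 3.4 kcal/mol.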